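How high a barrier separates the radical carbon of this molecule from the terminal carbon of its own allyl group? The step as drawn is `c1(cc(-c2n(C(C)C)nc([c:5]2)N(C(=O)C)C[CH:1]=[CH2:7])ccc1N(C(c1c(cccc1F)Cl)=O)C)N1C[C@H]2C[C@H]2C1>>Clc1cccc(c1C(N(C)c1ccc(cc1N1C[C@H]2[C@@H](C1)C2)-c1[c:5]2c(N(C[CH:1][CH2:7]2)C(C)=O)nn1C(C)C)=O)F`. The change drawn is an attack of an aryl radical on an allyl group that makes a six-membered ring.

The radical sits on a five-membered ring with two adjacent nitrogens, one of which bears an isopropyl group. C5 is the radical carbon. One ring neighbour of C5 carries a substituted phenyl ring. The other carries the amide nitrogen, which bears an acetyl group and the allyl chain, and the double bond of that chain joins C1 to C7. Reading the two drawings side by side, one bond forms, C7-C5, and none is drawn as breaking. C7-C1 becomes a single bond, and the product is drawn with the radical centre on C1.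

Two questions about geometry are open. What separates C7 from C5 in the transition state, and what has become of the double bond there? The allyl double bond enters the comparison with a C7-C1 length of 1.32 Å at the start of the path. The computed structure of the saddle point has C7-C5 of length 2.37 Å at the saddle, beside C7-C1 measuring 1.34 Å at the transition state. The closed ring shows C7-C5 measuring 1.50 Å at the end of the path, with C7-C1 measuring 1.49 Å at the product end.

The energies remain to be addressed, and here counting starts at the starting minimum, with gas-phase free energy (1 atm, 298 K, low modes after Grimme). The energies and structures were computed with a neural network potential named OrbMol v2. How high is the climb to the saddle point? The calculation finds a barrier of 3.9 kcal/mol. And where does the step finish on the energy scale? The closure comes with a -44.1 kcal/mol reaction energy, from start to end of the path. One starting conformer lies behind the barrier. The potential approximates ωB97M-V with def2-TZVPD.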